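`C[N+:4](C)([C@@H:1](CCC(F)F)[CH3:6])[O-:2]>>FC(F)CC[CH:1]=[CH2:6].C[N:4](C)[OH:2]`

`C[N+:4](C)([C@@H:1](CCCC#N)[CH3:6])[O-:2]>>N#CCCC[CH:1]=[CH2:6].C[N:4](C)[OH:2]`

The two reactions drawn here belong to one class: read from left to right, each is a Cope elimination.

The difluoromethyl member and the cyanomethyl member differ in a single group, the one at the end of the carbon chain: a difluoromethyl group in the first, a cyanomethyl group in the second. Everything else in the two starting molecules is drawn alike. Each is a tertiary amine oxide: N4 carries two methyl groups, the oxygen O2 and the carbon C1, with a formal plus charge on N4 and a formal minus charge on O2. C1 holds one hydrogen, the methyl carbon C6 and the chain. In both reactions O2 takes the hydrogen H6 from C6: the H6-O2 bond forms, the H6-C6 bond breaks, and the C1-N4 bond breaks. C6-C1 rises to a double bond. The changed group touches none of these atoms. Two methylene groups link it to C1, so it sits further off from the atoms that gain or lose a bond. Each reaction gives two molecules. One is dimethylhydroxylamine, with the former H6 now on O2, and it is common to both members. The other is a terminal alkene with its double bond between C1 and C6, and it keeps the changed group at the end of its chain.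

Each structure is the one optimised at B3LYP-D3(BJ)/def2-SVP, whatever the level of its energy; the two barriers have the same kind of zero: the reactant at its lowest located minimum; a gap is called only where it is larger than 1.0 kcal/mol; the kind of energy and the medium stay the same throughout: electronic energy, in the gas phase.

The barriers at B3LYP-D3(BJ)/def2-SVP are 20.5 kcal/mol for the difluoromethyl member and 17.4 kcal/mol for the cyanomethyl member; between the two lies a gap of 3.1 kcal/mol, the cyanomethyl member being the lower.

At ωB97M-V/def2-TZVP, the difluoromethyl member has a barrier of 28.4 kcal/mol and the cyanomethyl member one of 26.6 kcal/mol; between the two lies a gap of 1.8 kcal/mol, the cyanomethyl member being the lower.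

The barriers move by +7.9 kcal/mol for the difluoromethyl member and by +9.2 kcal/mol for the cyanomethyl member between B3LYP-D3(BJ)/def2-SVP and ωB97M-V/def2-TZVP; the gap between the two, counted as the cyanomethyl member's barrier less the difluoromethyl member's, changes from -3.1 kcal/mol to -1.8 kcal/mol, by 1.3 kcal/mol.

Taking the counted pairs of the class together, 64 pairs of 80 reactions, a single barrier moves by a median of 9.1 kcal/mol, the gap of a pair by a median of 1.9 kcal/mol, signs left aside; eight of ten gaps stay within 2.8 kcal/mol; of the 56 pairs with a called gap at B3LYP-D3(BJ)/def2-SVP the order is the same at ωB97M-V/def2-TZVP for 42, the other way round for none and too close to call for 14; the class's count takes in this pair too.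

Should a further pair of this class come up, what the gap is at B3LYP-D3(BJ)/def2-SVP serves as the estimate at ωB97M-V/def2-TZVP, and eight of ten stay within 2.8 kcal/mol of that; the barriers themselves move at least twice as far: 9.1 kcal/mol in the median against 1.9 kcal/mol; the 2.8 kcal/mol comes from the spread of the gaps' moves and says nothing of the error of either level.

This pair's gap moves by 1.3 kcal/mol, within the allowance of 2.8 kcal/mol; the pair's order holds: the cyanomethyl member has the lower barrier at B3LYP-D3(BJ)/def2-SVP and at ωB97M-V/def2-TZVP.

How often such an estimate holds was counted on some computed cases of the class; for further cases it may hold less often.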